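`C/[CH:3]=[C:9](/N)[C:6](=[O:5])[OH:7]`

What has to be known before anything is said about a barrier? To begin, which atoms take part. The reacting atoms form a ring of four: C3, C9, C6 and O7. In the hydrogen member, `C/[CH:3]=[C:9](/N)[C:6](=[O:5])[OH:7]`, the hydroxy oxygen O7 of the acid group sits on C6, C6 is bonded to C9, and C9 is doubly bonded to C3. The step moves O7 across the ring. C3-O7 forms and C6-O7 breaks. C9-C3 drops to a single bond and C6-C9 rises to a double bond. The product is `C[C@H](O)C(N)=C=O`.

What is changed in the other reaction? In the hydroxy member, `C/[C:3](O)=[C:9](/N)[C:6](=[O:5])[OH:7]`, the hydrogen on C3 is replaced by a hydroxy group, and nothing else differs. C3 is the atom that receives the new bond to O7. The changed group therefore stands directly on an atom that gains a bond. The product `C[C:3](O)([OH:7])[C:9](N)=[C:6]=[O:5]` carries two hydroxy groups on C3.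

Three things are open. How high is the climb in each member? How far have the two bonds to O7 come at the top? Where does the step end?

An energy needs its convention: barriers are counted from the minimum at the reactant end of the path; unless something else is named they are given in electronic energy, in the gas phase, at ωB97M-V/def2-TZVP//B3LYP-D3(BJ)/def2-SVP. For the climb, the calculation gives that going from the hydrogen member to the hydroxy member lowers the barrier in electronic energy above the minimum at the reactant end of the path at ωB97M-V/def2-TZVP//B3LYP-D3(BJ)/def2-SVP in the gas phase by 11.3 kcal/mol, from 70.8 kcal/mol to 59.5 kcal/mol.

Now the transition states. A word on how far a bond has come needs a definition: the bond orders are of Wiberg's kind, in the IAO basis, at B3LYP-D3(BJ)/def2-SVP. The group stands on C3. The bond to ask about next is C3-O7, and then its counterpart C6-O7. The calculation finds that the two members are about the same in the mean share of their change in bond order that the two forming and breaking bonds have made, the share of its change in bond order that C3-O7 has made and the share of its change in bond order that C6-O7 has made, all at the transition state. As for the place of the saddle point on the path, the transition state is central in both members.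

How evenly do the bonds of the ring change? The calculation gives a synchronicity of 0.93 at the transition state of the hydrogen member and a synchronicity of 0.98 at the transition state of the hydroxy member.

Where does the step end? According to the calculation, the reaction energy in electronic energy between the minima at the two ends of the path at ωB97M-V/def2-TZVP//B3LYP-D3(BJ)/def2-SVP in the gas phase for the hydrogen member, 31.8 kcal/mol, and that for the hydroxy member, 32.8 kcal/mol, are about the same.

What does the geometry's own level give for the climb? There the calculation gives a barrier for the hydrogen member of 71.5 kcal/mol in electronic energy above the minimum at the reactant end of the path at B3LYP-D3(BJ)/def2-SVP in the gas phase. Beside it stands a barrier for the hydroxy member of 61.7 kcal/mol in electronic energy above the minimum at the reactant end of the path at B3LYP-D3(BJ)/def2-SVP in the gas phase.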